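Note to self on the silyl furan and the aldehyde, starting with the drawings. `C[Si](C)(C)[c:4]1o[cH:5][cH:1][cH:2]1` is a furan with a trimethylsilyl group on C4, one of the two ring carbons next to the ring oxygen. The other such carbon, C5, carries a hydrogen, and C1 and C2 link the two on the carbon side. `FC(F)[CH:9]=[O:6]` is the aldehyde: C9 bears a hydrogen and a difluoromethyl group, and O6 is its carbonyl oxygen.

New bonds must join C4 and C5 to the two ends of the carbonyl, and there are two ways to pair them. On the meta paths C5-C9 and C4-O6 form, as in `C[Si](C)(C)[c:4]1o[cH:5][cH:1][cH:2]1.FC(F)[CH:9]=[O:6]>>C[Si](C)(C)[C@:4]12O[C@H:5]([CH:1]=[CH:2]1)[C@H:9](C(F)F)[O:6]2`. On the ortho paths C4-C9 and C5-O6 form, as in `C[Si](C)(C)[c:4]1o[cH:5][cH:1][cH:2]1.FC(F)[CH:9]=[O:6]>>C[Si](C)(C)[C@@:4]12O[C@@H:5]([CH:1]=[CH:2]1)[O:6][C@@H:9]2C(F)F`. In the drawn products C9-O6 is a single bond and C1-C2 a double bond. Each pairing comes in an endo and an exo form. That gives four paths: endo meta, exo ortho, endo ortho and exo meta. On all four the reacting atoms form a ring of six atoms at the transition state.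

The forecaster reasoned that the trimethylsilyl group on C4 would press against C9 on the ortho paths. It thought that those paths would also suffer from a carbon-carbon bond forming at a carbon that would have to become quaternary. The forecaster judged that the small oxygen would go to C4 on the meta paths, and that the carbon-carbon bond would form at the open C5. The forecaster expected that both meta paths would lie below both ortho paths. For endo against exo, the forecaster argued that the difluoromethyl group would earn no reward from the endo arrangement, and that the exo arrangement would be the more comfortable one. The forecaster expected that the barriers would rise in the order exo meta, endo meta, exo ortho, endo ortho.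

Here the level is ωB97M-V/def2-TZVP//B3LYP-D3(BJ)/def2-SVP in the gas phase, energies are told in electronic energy and a barrier is measured from the separated molecules, save where something else is named. The blind forecast that the barriers would rise in the order the exo meta path, the endo meta path, the exo ortho path and the endo ortho path does not hold: in rising order of the barrier in electronic energy above the separated molecules at ωB97M-V/def2-TZVP//B3LYP-D3(BJ)/def2-SVP in the gas phase: the endo meta path, 15.1 kcal/mol, and the exo meta path, 15.5 kcal/mol, about the same; the endo ortho path, 17.5 kcal/mol; the exo ortho path, 19.5 kcal/mol. Across the series there is a range of 4.4 kcal/mol between the lowest and the highest value of the barrier in electronic energy above the separated molecules at ωB97M-V/def2-TZVP//B3LYP-D3(BJ)/def2-SVP in the gas phase in the series. Zooming in on the meta pair, the barrier in electronic energy above the separated molecules at ωB97M-V/def2-TZVP//B3LYP-D3(BJ)/def2-SVP in the gas phase of the exo meta path and that of the endo meta path lie 0.4 kcal/mol apart, which counts as about the same. The endo meta path and the exo meta path lie too close to name a winner.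

Now the saddle points themselves, one at a time. By bond order is meant the Wiberg bond order in the IAO basis, by charge the IAO charge, at B3LYP-D3(BJ)/def2-SVP. The optimised structure has 1.76 Å for C5-C9 and 2.06 Å for C4-O6 at the transition state of the endo meta path, and C5-C9 is further along than C4-O6 at the transition state of the endo meta path. The next structure shows 1.90 Å for C4-C9 and 1.97 Å for C5-O6 at the transition state of the exo ortho path. Then comes 1.86 Å for C4-C9 and 1.96 Å for C5-O6 at the transition state of the endo ortho path, and at the transition state of the endo ortho path, C5-O6 is less advanced than C4-C9. Back in the meta family, the geometry has 1.78 Å for C5-C9 and 2.09 Å for C4-O6 at the transition state of the exo meta path, and C5-C9 is further along than C4-O6 at the transition state of the exo meta path. The transition state is central in all four paths.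

What differs between the four structures, apart from those distances? The two furan carbons that take new bonds deserve a look, with C4 with a charge of 0.05 e at the transition state of the endo meta path and C5 with a charge of 0.05 e. The computed structure on the next path has C5 with a charge of 0.19 e at the transition state of the exo ortho path and C4 with a charge of -0.11 e. Then come C5 with a charge of 0.19 e at the transition state of the endo ortho path and C4 with a charge of -0.10 e. The exo meta structure has C4 with a charge of 0.04 e at the transition state of the exo meta path and C5 with a charge of 0.04 e. For the carbonyl oxygen, in rising order of the charge on O6 at the transition state: the endo meta path, -0.53 e, and the exo meta path, -0.52 e, about the same; the endo ortho path, -0.48 e, and the exo ortho path, -0.48 e, about the same.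

Does the charge on O6 at the transition state go along with the barrier here?

Among the four paths, in every pair that differs in both, the lower barrier in electronic energy above the separated molecules at ωB97M-V/def2-TZVP//B3LYP-D3(BJ)/def2-SVP in the gas phase goes with the more negative charge on O6 at the transition state; in one further pair the barrier differs though that charge does not.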